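`CO[C:7]1=[C:2](OC(C)(C)C)[CH2:3][N:8]=[N:5][CH2:1]1`

In the reaction as drawn, a methoxy group sits on C7 and a tert-butoxy group on C2, and these two carbons stand next to the methylene carbons C1 and C3, which carry the nitrogens: `CO[C:7]1=[C:2](OC(C)(C)C)[CH2:3][N:8]=[N:5][CH2:1]1>>CO[C:7]([C:2](OC(C)(C)C)=[CH2:3])=[CH2:1].[N:8]#[N:5]`. As drawn, from left to right, this step is a retro-Diels-Alder loss of dinitrogen from a 3,6-dihydropyridazine to a diene.

The reactant is a six-membered ring of four carbons and two nitrogens. C7 is double-bonded to C2, C2 is joined to C3, C3 to N8, N8 is double-bonded to N5, N5 is joined to C1, and C1 is joined to C7. The product side holds two separate molecules. One is dinitrogen, built from N5 and N8. The other is an open chain of four carbons, running C1, C7, C2, C3, with a methylene group at each end and an oxygen group on each inner carbon. The C3-N8 bond breaks, and the C1-N5 bond breaks. No two atoms that stand apart in the reactant become bonded. C3-C2 rises to a double bond, and C7-C1 rises to a double bond. C2-C7 drops to a single bond. N5-N8 rises to a triple bond.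

A reaction energy is the difference between the separate, relaxed molecules of the two sides; all energies are electronic energies in the gas phase; one set of geometries, optimised at B3LYP-D3(BJ)/def2-SVP, serves both levels. This step's reaction energy is -36.0 kcal/mol at B3LYP-D3(BJ)/def2-SVP and -41.7 kcal/mol at B3LYP-D3(BJ)/def2-TZVP, a shift of -5.7 kcal/mol. In this class, with 345 steps counted, the shift has a median of -6.1 kcal/mol, eight of ten from -6.6 kcal/mol to -5.5 kcal/mol; this step is among those counted and lies inside that span. With a further step of this class in hand, the reaction energy at B3LYP-D3(BJ)/def2-TZVP is estimated as the one at B3LYP-D3(BJ)/def2-SVP less 6.1 kcal/mol, usually to within 0.6 kcal/mol, that span's farthest reach from its median; such a margin covers the move from one level to the other and says nothing of the error left at the second. For this step the rule yields -36.0 kcal/mol less 6.1 kcal/mol, that is -42.1 kcal/mol, where B3LYP-D3(BJ)/def2-TZVP gives -41.7 kcal/mol; the difference, 0.4 kcal/mol, is inside the margin.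

How often such an estimate holds was counted on some computed cases of the class; for further cases it may hold less often.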